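The ring drawn as `O=c1cccc(F)[nH]1` is a six-membered ring holding one nitrogen, and beside it stands one water molecule, `O`. With the labels in place, the step as drawn is `Fc1ccc[c:8](=[O:4])[nH:2]1.[OH2:3]>>Fc1ccc[c:8]([OH:4])[n:2]1.[OH2:3]`. Around the reacting atoms the drawing is plain to read. N2 carries H2. Its ring neighbour C8 carries O4 as a carbonyl oxygen, and the other ring neighbour of N2 carries the fluorine. In the water, O3 carries H3 and another hydrogen, unlabelled, which the step leaves in place. On the right-hand side the former H2 stands on O3 and the former H3 stands on O4, so O4 is now a hydroxyl oxygen on C8 and N2 has no hydrogen. Two bonds form, H2-O3 and O4-H3, and two break, H2-N2 and O3-H3. As drawn, C8-O4 drops to a single bond. The water molecule thus hands H3 to O4 and receives H2 from N2. The step drawn here, read from left to right, is a tautomerisation by a 1,3-proton shift over one relay molecule.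

The drawing leaves open where along the path these changes take place, and the discussion here stays with what the calculation settles. Two conventions apply throughout. Here the level is B3LYP-D3(BJ)/ma-def2-SVP (with p functions on hydrogen) in a conductor-like polarizable continuum model of water, energies are told in electronic energy and a barrier is measured from the complex of the two partners, save where something else is named; the geometries were optimised in that medium too. The bond orders are of Wiberg's kind, in the IAO basis.

The distances to read are those from H2 to O3 and N2, and from H3 to O4 and O3. 2% of the way along the stretch of the path in which the bonds change, the electronic energy at B3LYP-D3(BJ)/ma-def2-SVP (with p functions on hydrogen) in a conductor-like polarizable continuum model of water lies 1.1 kcal/mol above the complex of the two partners; H2-O3 measures 1.72 Å (bond order 0.11), O4-H3 measures 1.69 Å (0.13), H2-N2 measures 1.04 Å (0.76), O3-H3 measures 0.99 Å (0.74).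

Where does the transition state lie? The transition state is reached at 48% of the stretch of the path in which the bonds change. How far have the four bonds come there? The four forming and breaking bonds have made 46% of their change in bond order at the transition state, on average: by that measure (under 40% early, over 60% late) it is central; where it lies on the way, in per cent of the stretch, is another measure. How high is that saddle point? The calculation gives a barrier of 12.2 kcal/mol in electronic energy above the complex of the two partners at B3LYP-D3(BJ)/ma-def2-SVP (with p functions on hydrogen) in a conductor-like polarizable continuum model of water. Beside it stands a barrier of 13.2 kcal/mol in electronic energy above the complex of the two partners at ωB97M-V/def2-TZVP//B3LYP-D3(BJ)/ma-def2-SVP (with p functions on hydrogen) in a conductor-like polarizable continuum model of water.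

Which of the two new bonds has come further at the transition state? H2-O3 is further along than O4-H3 at the transition state. Do the bonds change together or one after the other? Along the path O4-H3 and O3-H3 change together. And what of the two bonds at H2, H2-O3 and H2-N2? H2-O3 reaches half of its change at 46% of the stretch of the path in which the bonds change, and H2-N2 reaches half of its change at 47% of that stretch. Along the path the bonds change in one stage.

Beyond the transition state, the same four distances around H2 and H3 are the ones to read. 74% of the way along the stretch of the path in which the bonds change, the electronic energy at B3LYP-D3(BJ)/ma-def2-SVP (with p functions on hydrogen) in a conductor-like polarizable continuum model of water lies 2.7 kcal/mol above the complex of the two partners; H2-O3 measures 1.00 Å (bond order 0.69), O4-H3 measures 1.02 Å (0.66), H2-N2 measures 1.62 Å (0.18), O3-H3 measures 1.50 Å (0.21). From the point at 74% of that stretch the energy has 3.9 kcal/mol yet to fall to the minimum at the product end of the path. The path carries a -1.2 kcal/mol reaction energy in electronic energy between the minima at the two ends of the path at B3LYP-D3(BJ)/ma-def2-SVP (with p functions on hydrogen) in a conductor-like polarizable continuum model of water.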